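`F/[CH:7]=[CH:2]/[CH:1]=[CH2:9].NC(=O)[CH:5]=[CH2:6]`

At the saddle point the reacting atoms C9, C1, C2, C7, C6 and C5 form a ring of six, with the diene s-cis and the approach endo. The diene `F/[CH:7]=[CH:2]/[CH:1]=[CH2:9]` carries fluorine on C7 and ends in the methylene carbon C9. The alkene `NC(=O)[CH:5]=[CH2:6]` carries the amide group on C5 and has C6 as its methylene end. Two bonds form: C9-C5 forms, and C7-C6 forms as well. In the same step C9-C1 drops to a single bond, C2-C7 drops to a single bond and C5-C6 drops to a single bond, while C1-C2 rises to a double bond. The product `NC(=O)[C@@H:5]1[CH2:9][CH:1]=[CH:2][C@H:7](F)[CH2:6]1` is a cyclohexene in which the fluorine on C7 and the amide group on C5 are separated by the methylene carbon C6.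

The saddle point and the minima on both sides were optimised at B3LYP-D3(BJ)/def2-SVP; each of the other levels enters as a single point on those structures. How high is the barrier, and by how much does the number differ when the level is changed? Where does the reaction energy stand at each level? As a convention, energies are given in electronic energy at B3LYP-D3(BJ)/def2-SVP in the gas phase, unless something else is named, and a barrier is counted from the separated molecules.

The shifts are taken in the order of the level names. In electronic energy in the gas phase, the change from B3LYP-D3(BJ)/def2-SVP to M06-2X/def2-TZVP//B3LYP-D3(BJ)/def2-SVP raises the barrier, counted from the separated molecules, by 5.2 kcal/mol. In electronic energy in the gas phase, the change from B3LYP-D3(BJ)/def2-SVP to ωB97X-D/def2-SVP//B3LYP-D3(BJ)/def2-SVP raises the barrier, counted from the separated molecules, by 4.1 kcal/mol. With the second basis set for that same name, in electronic energy in the gas phase, the change from B3LYP-D3(BJ)/def2-SVP to ωB97X-D/def2-TZVP//B3LYP-D3(BJ)/def2-SVP raises the barrier, counted from the separated molecules, by 7.8 kcal/mol.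

Now the barriers themselves: with the saddle point and the minima on both sides kept as optimised at B3LYP-D3(BJ)/def2-SVP, the barrier in electronic energy above the separated molecules in the gas phase comes to 11.2 kcal/mol at B3LYP-D3(BJ)/def2-SVP, 16.4 kcal/mol at M06-2X/def2-TZVP, 15.3 kcal/mol at ωB97X-D/def2-SVP and 19.0 kcal/mol at ωB97X-D/def2-TZVP.

The reaction energies come in the same order. For the geometry's own level the calculation gives a reaction energy of -46.1 kcal/mol in electronic energy between the separate, relaxed molecules of the two sides at B3LYP-D3(BJ)/def2-SVP in the gas phase. The single points then yield a reaction energy of -46.0 kcal/mol in electronic energy between the separate, relaxed molecules of the two sides at M06-2X/def2-TZVP//B3LYP-D3(BJ)/def2-SVP in the gas phase. Next comes a reaction energy of -53.4 kcal/mol in electronic energy between the separate, relaxed molecules of the two sides at ωB97X-D/def2-SVP//B3LYP-D3(BJ)/def2-SVP in the gas phase. The series closes with a reaction energy of -47.0 kcal/mol in electronic energy between the separate, relaxed molecules of the two sides at ωB97X-D/def2-TZVP//B3LYP-D3(BJ)/def2-SVP in the gas phase.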